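`CCOC(=O)C[S:5]C.C1CC1[CH2:6][Br:7]`

The sulfur S5 of the sulfide carries a methyl group on one side and, on the other, a methylene group that bears the ester group. In the bromide, a cyclopropane ring of three carbons carries a methylene group. This methylene carbon is C6, and it holds Br7. The two partners and what is drawn from them read `CCOC(=O)C[S:5]C.C1CC1[CH2:6][Br:7]>>CCOC(=O)C[S@@+:5](C)[CH2:6]C1CC1.[Br-:7]`. The step drawn here, read from left to right, is a bimolecular alkylation of a sulfide by an alkyl halide to a sulfonium salt. S5-C6 forms in this step, and C6-Br7 breaks. On the right, S5 bears three carbon groups and a positive formal charge, and Br7 stands alone as an ion with a negative one.

The forecaster reasoned that the ester-bearing methylene would pull electron density from S5 and make it a weaker nucleophile. The forecaster judged C6 a good carbon for displacement, with bromide a good leaving group. The estimate of the barrier would come from balancing the weakened sulfur against that favourable carbon and the solvent. The forecaster reasoned that neutrals giving an ion pair should push the transition state late. It reasoned that C6-Br7 should then have progressed further than S5-C6. Both changes were expected to pass over one saddle, so the path should run in a single stage.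

For the energies that come next, unless something else is named, an energy here is an electronic energy at B3LYP-D3(BJ)/ma-def2-SVP (with p functions on hydrogen) in a conductor-like polarizable continuum model of acetonitrile, and a barrier is counted from the complex of the two partners; the geometries were optimised in that medium too. The charges are IAO charges and the bond orders are of Wiberg's kind, in the IAO basis. The atoms to watch along the path are S5, C6 and Br7. Around C6, 26% into the stretch of the path in which the bonds change, the electronic energy at B3LYP-D3(BJ)/ma-def2-SVP (with p functions on hydrogen) in a conductor-like polarizable continuum model of acetonitrile stands at 11.0 kcal/mol above the complex of the two partners; S5-C6 is 2.95 Å long (bond order 0.09), C6-Br7 is 2.44 Å long (0.62).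

Where does the transition state lie? The transition state comes at 54% of the stretch of the path in which the bonds change. The blind forecast that the transition state would be late does not hold: judged by how far the bond changes have come at the transition state, 51% on average (under 40% early, over 60% late), the transition state is central; the per cent of the stretch says where it lies on the way, which is another measure.

How high is that saddle point above the two partners? The calculation gives a 20.5 kcal/mol barrier in electronic energy above the complex of the two partners at ωB97M-V/def2-TZVP//B3LYP-D3(BJ)/ma-def2-SVP (with p functions on hydrogen) in a conductor-like polarizable continuum model of acetonitrile. The path itself has a 14.4 kcal/mol barrier in electronic energy above the complex of the two partners at B3LYP-D3(BJ)/ma-def2-SVP (with p functions on hydrogen) in a conductor-like polarizable continuum model of acetonitrile. The blind forecast of 22.0 kcal/mol for the barrier in electronic energy above the complex of the two partners at B3LYP-D3(BJ)/ma-def2-SVP (with p functions on hydrogen) in a conductor-like polarizable continuum model of acetonitrile lies 7.6 kcal/mol over the calculated value.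

Do the two bonds change together or one after the other? The blind forecast that C6-Br7 would change before S5-C6 along the path holds: along the path S5-C6 lags behind C6-Br7. For the bond to bromine, C6-Br7 is half changed at 38% of the stretch of the path in which the bonds change; for the bond to sulfur, S5-C6 is half changed at 66% of that stretch. And how many stages does the path pass through? The blind forecast that the path would run in one stage holds: the path has a single stage.

Once more on C6, 100% into the stretch of the path in which the bonds change, the electronic energy at B3LYP-D3(BJ)/ma-def2-SVP (with p functions on hydrogen) in a conductor-like polarizable continuum model of acetonitrile stands at 3.4 kcal/mol above the complex of the two partners; S5-C6 is 1.98 Å long (bond order 0.86), C6-Br7 is 3.26 Å long (0.03). At 100% of that stretch the path is not yet at its end: the energy there lies 7.7 kcal/mol above the minimum at the product end of the path. The step has a reaction energy of -4.3 kcal/mol in electronic energy between the minima at the two ends of the path at B3LYP-D3(BJ)/ma-def2-SVP (with p functions on hydrogen) in a conductor-like polarizable continuum model of acetonitrile.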